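What do the drawn structures say, and what do they leave unsaid? The reactant `C[c:2]1[cH:4]o[c:7](O)[c:6]1N` is a five-membered ring of four carbons and one oxygen. C2 bears a methyl group, C6 an amino group, C7 a hydroxyl group, and C4 only a hydrogen. C4 and C7 are the two carbons bonded to the ring oxygen, one on each side of it.

In the product `C[C:2]1=[C:6](N)[C@@:7]2(O)O[C@H:4]21` these two carbons are bonded to each other. C7-C4 forms, and with the oxygen that already bridges them a three-membered ring closes, fused to a four-membered carbon ring of C2, C6, C7 and C4. Within that carbon ring, C7-C6 drops to a single bond, C6-C2 rises to a double bond, and C2-C4 drops to a single bond. The methyl, amino and hydroxyl groups stay on the carbons that carried them.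

So much is bookkeeping. How high is the saddle point between the two minima? Before any figure can be read, its convention has to be fixed: barriers are counted from the minimum at the reactant end of the path; unless something else is named they are given in electronic energy, in the gas phase, at B3LYP-D3(BJ)/def2-SVP.

For the climb to the saddle point the calculation finds a barrier of 88.2 kcal/mol in electronic energy above the minimum at the reactant end of the path at B3LYP-D3(BJ)/def2-SVP in the gas phase. And where does the product minimum lie? The two ends of the path are separated by a reaction energy of 58.2 kcal/mol in electronic energy between the minima at the two ends of the path at B3LYP-D3(BJ)/def2-SVP in the gas phase.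

How far does such a figure depend on the level that produced it? The saddle point and both minima are kept as optimised, and the energies are taken anew on them. The nearest relative by name is the same level with the dispersion term left out. There the single points give a barrier of 87.9 kcal/mol in electronic energy above the minimum at the reactant end of the path at B3LYP/def2-SVP//B3LYP-D3(BJ)/def2-SVP in the gas phase, beside a reaction energy of 57.3 kcal/mol in electronic energy between the minima at the two ends of the path at B3LYP/def2-SVP//B3LYP-D3(BJ)/def2-SVP in the gas phase. What is the term's share in the barrier? The answer is that at B3LYP-D3(BJ)/def2-SVP, in electronic energy, the D3(BJ) dispersion term moves the barrier, counted from the minimum at the reactant end of the path, by 0.3 kcal/mol, which counts as about the same.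

Next by name comes a level that differs in both parts of its name. On the same structures it yields a barrier of 85.9 kcal/mol in electronic energy above the minimum at the reactant end of the path at ωB97M-V/def2-TZVP//B3LYP-D3(BJ)/def2-SVP in the gas phase, with a reaction energy of 53.5 kcal/mol in electronic energy between the minima at the two ends of the path at ωB97M-V/def2-TZVP//B3LYP-D3(BJ)/def2-SVP in the gas phase. Which way, and by how much, against the geometry's own level? For this saddle point, going from B3LYP-D3(BJ)/def2-SVP to ωB97M-V/def2-TZVP//B3LYP-D3(BJ)/def2-SVP, in electronic energy in the gas phase, lowers the barrier, counted from the minimum at the reactant end of the path, by 2.3 kcal/mol.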